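The forecaster saw the drawn structures, the list of bonds that change and the question asked, but none of the computed numbers. The step on the page is `C=C/[C:2](c1cccc(Cl)c1)=[CH:9]\[CH:1]=[CH:3]/[CH3:8]>>C=C[C@H:2](c1cccc(Cl)c1)/[CH:9]=[CH:1]\[CH:3]=[CH2:8]`.

The step drawn here, read from left to right, is a [1,5]-sigmatropic hydrogen shift.

Reading the drawing as a synthetic chemist would, the starting diene-type chain runs C2, C9, C1, C3, C8, and C8 is a methyl carbon holding H8. C2 carries a vinyl group and a chlorine-bearing aryl ring. H8-C8 breaks and H8-C2 forms. C8-C3 and C1-C9 rise to double bonds, while C3-C1 and C9-C2 drop to single bonds.

The forecaster reasoned that H8 would pass from C8 to C2 in a single move with no intermediate. It reasoned that C2 would lose its conjugation with the ring and the vinyl group, so the product should lie somewhat above the reactant. That should push the transition state toward the product side, with H8-C2 a little shorter than H8-C8. The forecaster expected the aryl and vinyl groups to spread the radical-like character at the chain ends, which should bring the barrier down from that of a bare pentadiene. The full substitution at C2 was expected to work the other way. A figure for the barrier would come from weighing these two effects against each other. The forecaster concluded that the two partial bonds to H8 would be nearly balanced and that the transition state would be central.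

The calculation comes in here, and what follows is electronic energy at ωB97M-V/def2-TZVP on geometries from B3LYP-D3(BJ)/def2-SVP in the gas phase wherever nothing else is named, with each barrier counted from the reactant at its lowest located minimum. Across the step as a whole it has a reaction energy of 7.0 kcal/mol in electronic energy between the separate, relaxed molecules of the two sides at ωB97M-V/def2-TZVP//B3LYP-D3(BJ)/def2-SVP in the gas phase. The passage of the hydrogen costs a barrier of 42.4 kcal/mol in electronic energy above the reactant at its lowest located minimum at ωB97M-V/def2-TZVP//B3LYP-D3(BJ)/def2-SVP in the gas phase. The blind forecast of 34.0 kcal/mol for the barrier in electronic energy above the reactant at its lowest located minimum at ωB97M-V/def2-TZVP//B3LYP-D3(BJ)/def2-SVP in the gas phase came out 8.4 kcal/mol too low. The path runs in one stage.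

Next comes the hydrogen itself. The methyl carbon starts out with an H8-C8 distance of 1.10 Å at the reactant end of the path, and the saddle point has an H8-C8 distance of 1.44 Å at the transition state. The forecast of 1.47 Å for H8-C8 came out 0.03 Å too long, which counts as a hit. On the receiving side, the product end has an H8-C2 distance of 1.10 Å at the product end of the path, and the saddle point has an H8-C2 distance of 1.45 Å at the transition state. The forecast of 1.40 Å for H8-C2 came out 0.05 Å too short, which counts as a hit.

For the electrons, the bond orders are of Wiberg's kind, in the IAO basis and the charges are IAO charges, at B3LYP-D3(BJ)/def2-SVP. The migrating hydrogen carries 0.14 e on H8 at the reactant end of the path and 0.14 e on H8 at the transition state. The methyl carbon has -0.39 e on C8 at the reactant end of the path and -0.34 e on C8 at the transition state. The receiving carbon has -0.01 e on C2 at the reactant end of the path and -0.08 e on C2 at the transition state.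

At the saddle point, the two bonds to the hydrogen show H8-C8 with a bond order of 0.45 and H8-C2 with a bond order of 0.44. Along the carbon chain, the saddle point shows C8-C3 with a bond order of 1.44 and C1-C9 with a bond order of 1.55. The remaining two chain bonds show C3-C1 with a bond order of 1.37 and C9-C2 with a bond order of 1.23.

How far have the bonds to the hydrogen come? H8-C8 has made 53% of its change in bond order, and H8-C2 has made 48% of its change in bond order. Along the path H8-C8 and H8-C2 change together. On average the two forming and breaking bonds stand at 51% of their change in bond order at the transition state, with a synchronicity of 0.95 at the transition state. As for the look of the saddle point, the blind forecast that the transition state would be central holds: the transition state is central.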